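How high is the barrier of this rearrangement, and how far does it differ from one surrounding to the next?

Take the ring of six atoms at the transition state, where the bonds change, and read it off the reaction `Clc1ccc(/[CH:7]=[CH:4]/[CH2:2][O:6][C:1]#[N:3])cc1>>Clc1ccc([C@@H:7]([N:3]=[C:1]=[O:6])[CH:4]=[CH2:2])cc1`: it runs N3, C1, O6, C2, C4, C7 and back to N3. Now go along those atoms in the starting material, `[N:3]#[C:1][O:6][CH2:2]/[CH:4]=[CH:7]/c1ccc(Cl)cc1`. N3 is the nitrogen of the cyano group and C1 is its carbon, so the triple bond N3-C1 stands at one end of the chain. C1 is attached to O6, and O6 is attached to the methylene carbon C2. C2 is bonded to C4, and C4 carries a double bond to C7, which bears the chlorophenyl group. The chlorine stands on the benzene ring opposite the side chain and lies outside the reacting atoms.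

Look at the two ends of the chain. N3 and C7 are unbonded in the starting material and bonded in the product, `[CH2:2]=[CH:4][C@H:7]([N:3]=[C:1]=[O:6])c1ccc(Cl)cc1`. So N3-C7 is the one new bond, and O6-C2 is the one bond that breaks. The other four bonds change order. C1-O6 rises to a double bond. C2-C4 rises to a double bond, which gives a terminal alkene. C4-C7 drops to a single bond. N3-C1 goes from triple to double. N3, C1 and O6 now make up the isocyanate group, attached to C7 through nitrogen. C7 has become a stereocentre, with hydrogen, nitrogen, the vinyl group and the chlorophenyl group around it.

What remains is the height of the pass between these two structures.

Each number in a solvent rests on single points at the gas-phase geometries, in electronic energy at B3LYP-D3(BJ)/def2-SVP, and is set against the gas phase; the barrier is counted from the minimum at the reactant end of the path; up to 0.5 kcal/mol counts as about the same. The calculation gives this step a barrier of 12.9 kcal/mol in the gas phase. With the conductor-like model, acetonitrile lowers the barrier by 2.0 kcal/mol; toluene lowers it by 1.0 kcal/mol. With SMD, acetonitrile lowers the barrier by 2.2 kcal/mol; toluene lowers it by 1.0 kcal/mol. For each solvent the two continuum models, the conductor-like one and SMD, give barriers within 0.5 kcal/mol of each other. Charges are IAO charges. The labelled atoms are, as drawn, the cyano nitrogen N3, the cyano carbon C1, the oxygen O6, the methylene carbon C2 and the alkene carbons C4 and C7; at them N3-C7 forms, O6-C2 breaks, C1-O6 and C2-C4 rise to double bonds, C4-C7 drops to a single bond and N3-C1 goes from triple to double. The labelled atoms bear 0.25 e more charge, whatever its sign, at the transition state than at the reactant end of the path. Take 100 steps computed alike whose labelled atoms bear over 0.10 e more charge, signs aside, at the transition state: acetonitrile in the conductor-like model lowers the barrier in 64 of them, leaves it about the same in 20 and raises it in 16; this step is among the 64 with the lower barrier; in SMD acetonitrile lowers this step's barrier.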